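`CCc1ccc([N:4](C)[C:5](=O)[c:7]2c(C)o[n:6][c:9]2-[c:8]2[c:2]([Cl:1])ccc[cH:3]2)cc1`

A five-membered ring holding adjacent oxygen and nitrogen atoms sits at the centre of this molecule. Its atom C9, bonded to N6, is joined through C8-C9 to a chlorophenyl ring. Its neighbour C7 carries the amide carbon C5, and the ring carbon bonded to the oxygen bears a methyl group. The amide nitrogen N4 carries a methyl group and a phenyl ring with an ethyl group opposite the nitrogen.

`CCc1ccc([N:4](C)[C:5](=O)[c:7]2c(C)o[n:6][c:9]2-[c:8]2[c:2]([Cl:1])ccc[cH:3]2)cc1`

The motion is a rotation about C8-C9, which carries the chlorophenyl ring from one face of the central ring to the other. The step is a biaryl-type turn through the plane. Next to the axis, C2 bears a chlorine, C3 bears a hydrogen, C7 bears an acyl carbon and N6 is bare. At the top C2 faces N6 and C3 faces C7.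

The forecaster began from the ring size: the outer angles of a five-membered ring splay outward, which sets the neighbours of C9 farther from the phenyl ortho positions and softens every contact. In the flat form the chlorine on C2 meets N6, which the forecaster judged an electrostatic repulsion between the chlorine and the nitrogen lone pair, not a hard steric clash. On the other side H3 points at C7 and C5, and the forecaster reckoned that the amide could turn almost perpendicular to the ring, present its edge and relieve much of that strain, with some in-plane bending of C8-C9 helping too. At the start the amide beside the bond was taken to push the phenyl well out of plane, and the tertiary amide was pictured folded so that the ring on N4 lies over the chlorophenyl ring, a stacking attraction that flattening weakens. Conjugation gained in the flat form was thought to repay only a little. The forecast therefore settled on a moderate barrier, above a plain ortho-chloro biaryl on a five-membered ring and far below a true double-ortho clash.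

Barriers are gas-phase electronic energies above the starting form. The numbers come from OrbMol v2, a neural network potential that learned from ωB97M-V/def2-TZVPD calculations; only one starting conformer was followed. The calculation gives a saddle point 10.8 kcal/mol above the start and 9.1 kcal/mol for the reverse step. The second minimum sits 1.7 kcal/mol above the first. For the barrier the guess was 6.0 kcal/mol, 4.8 kcal/mol too low. The twist about C8-C9 goes from about 50° at the outset to 15° at the top and to about 45° at the finish. The guess for the twist at the start, 62°, lay about 12° too wide. The torsion angle C2-C8-C9-C7 measures 164° at the top. Cl1···N6 closes to 2.90 Å at the top, and at the top H3···C5 is down to 2.33 Å. C8-C9 keeps the value 1.48 Å from start to end. The angle C8-C9-C7 moves from 131° through 128° at the top to 127°. As the chlorophenyl ring swings, the group joined through C5-C7 turns along with it. The other way through the plane, with C2 facing C7, was not computed.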